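A: Start from the drawing, `C/[CH:2]=[CH:5]\[CH2:1][O:8]/[CH:4]=[CH:9]/C#N`. C2 bears a methyl group and is doubly bonded to C5. C5 is joined to the methylene C1, and C1 hangs on the ether oxygen O8. On the other side of O8 stands C4, doubly bonded to C9, and C9 carries the cyano group.

B: And the product?

A: `C[C@@H:2]([CH:5]=[CH2:1])[C@@H:9](C#N)[CH:4]=[O:8]`. C9-C2 forms and O8-C1 breaks. C4-O8 rises to a double bond, which leaves an aldehyde at C4. C1-C5 rises to a double bond as well, a vinyl end. C9-C4 drops to a single bond, and C5-C2 drops to a single bond. The methyl group stays on C2 and the cyano group on C9, so both ends of the new bond become stereocentres.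

B: What shape does the saddle point take?

A: In the optimised saddle point the reacting atoms form a ring of six atoms, in a boat shape. That structure and the minima on both sides were optimised at B3LYP-D3(BJ)/def2-SVP in the gas phase. Each other level is a single point on those structures.

B: Then my questions are these. How high is the barrier at the level of the geometries? What does each other level make of it? How many kilocalories lie between them?

A: The convention comes before any energy: barriers are counted from the reactant at its lowest located minimum; unless something else is named they are given in electronic energy, in the gas phase, at B3LYP-D3(BJ)/def2-SVP. With that settled, keeping the structures of the saddle point and of the minima on both sides as B3LYP-D3(BJ)/def2-SVP gave them, the barrier in electronic energy above the reactant at its lowest located minimum in the gas phase is 30.7 kcal/mol at B3LYP-D3(BJ)/def2-SVP, 33.5 kcal/mol at B3LYP/def2-SVP, 28.8 kcal/mol at B3LYP-D3(BJ)/def2-TZVP, 37.5 kcal/mol at M06-2X/6-311+G(d,p) and 34.7 kcal/mol at PBE0-D3(BJ)/def2-SVP.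

B: And the reaction energies, taken in the same sequence?

A: At the level of the geometries the computation yields a reaction energy of -8.2 kcal/mol in electronic energy between the separate, relaxed molecules of the two sides at B3LYP-D3(BJ)/def2-SVP in the gas phase. Next stands a reaction energy of -6.6 kcal/mol in electronic energy between the separate, relaxed molecules of the two sides at B3LYP/def2-SVP//B3LYP-D3(BJ)/def2-SVP in the gas phase. With the other basis set comes a reaction energy of -8.2 kcal/mol in electronic energy between the separate, relaxed molecules of the two sides at B3LYP-D3(BJ)/def2-TZVP//B3LYP-D3(BJ)/def2-SVP in the gas phase. The remaining two levels give a reaction energy of -10.5 kcal/mol in electronic energy between the separate, relaxed molecules of the two sides at M06-2X/6-311+G(d,p)//B3LYP-D3(BJ)/def2-SVP in the gas phase and a reaction energy of -9.2 kcal/mol in electronic energy between the separate, relaxed molecules of the two sides at PBE0-D3(BJ)/def2-SVP//B3LYP-D3(BJ)/def2-SVP in the gas phase.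

B: Now the shifts of the barrier. What does the dispersion term do?

A: At B3LYP-D3(BJ)/def2-SVP, in electronic energy, the D3(BJ) dispersion term lowers the barrier, counted from the reactant at its lowest located minimum, by 2.8 kcal/mol.

B: And the change of basis set?

A: Going from B3LYP-D3(BJ)/def2-SVP to B3LYP-D3(BJ)/def2-TZVP//B3LYP-D3(BJ)/def2-SVP, in electronic energy in the gas phase, lowers the barrier, counted from the reactant at its lowest located minimum, by 1.9 kcal/mol.

B: The two remaining levels?

A: Going from B3LYP-D3(BJ)/def2-SVP to M06-2X/6-311+G(d,p)//B3LYP-D3(BJ)/def2-SVP, in electronic energy in the gas phase, raises the barrier, counted from the reactant at its lowest located minimum, by 6.8 kcal/mol. As for the other, going from B3LYP-D3(BJ)/def2-SVP to PBE0-D3(BJ)/def2-SVP//B3LYP-D3(BJ)/def2-SVP, in electronic energy in the gas phase, raises the barrier, counted from the reactant at its lowest located minimum, by 4.0 kcal/mol.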